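In `Cl/[CH:5]=[CH:8]\[CH:4]=[CH2:2].O=C1C=C(F)C(=O)[CH:3]=[CH:6]1>>O=C1C=C(F)C(=O)[C@@H:3]2[CH2:2][CH:4]=[CH:8][C@H:5](Cl)[C@H:6]12`, chlorine sits on C5, C2 is a methylene end, and C3 and C6 each carry one hydrogen and stand next to a carbonyl carbon. The step drawn here, read from left to right, is a Diels-Alder reaction. The open-chain molecule is a chlorobutadiene: four carbons in the sequence C2, C4, C8, C5, with double bonds between C2 and C4 and between C8 and C5. Its partner is a fluorobenzoquinone: a six-membered carbon ring with two carbonyl groups opposite each other, a fluorine on the ring carbon next to the carbonyl carbon bonded to C3, and a double bond between C3 and C6. On the product side, two bonds are new: C2-C3 forms and C5-C6 forms, closing a six-membered ring of C2, C3, C6, C5, C8 and C4. C2-C4 drops to a single bond, C8-C5 drops to a single bond, C3-C6 drops to a single bond, and C4-C8 rises to a double bond. The product is a bicycle of two six-membered rings fused at the bond between C3 and C6. In it, C3, C5 and C6 are stereocentres, each with one hydrogen. A reaction energy is the difference between the separate, relaxed molecules of the two sides; all energies are electronic energies in the gas phase; the two levels differ in how the energy is computed, not in the structures: the geometries are those of B3LYP-D3(BJ)/def2-SVP. The reaction energy of this step is -32.1 kcal/mol at B3LYP/def2-SVP, -43.3 kcal/mol at B3LYP-D3(BJ)/def2-SVP: the reaction energy shifts by -11.2 kcal/mol. Over 4,069 counted steps of this class, the shift has its median at -9.3 kcal/mol; -11.3 kcal/mol to -7.7 kcal/mol holds eight of ten; this step is among those counted and lies inside that span. As to a further step of the class, take 9.3 kcal/mol off the value at B3LYP/def2-SVP, and the result estimates that step's reaction energy at B3LYP-D3(BJ)/def2-SVP, allowing 2.0 kcal/mol, as far as that span reaches from the median; such a margin covers the move from one level to the other and says nothing of the error left at the second. For this step the rule yields -32.1 kcal/mol less 9.3 kcal/mol, that is -41.4 kcal/mol, against -43.3 kcal/mol at B3LYP-D3(BJ)/def2-SVP, 1.9 kcal/mol away, inside the margin.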